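`C[c:4]1c(=O)o[cH:5][cH:1][cH:8]1.c1csc([C:9]#[CH:2])c1>>C[C@:4]12C(=O)O[C@H:5]([CH:1]=[CH:8]1)[CH:2]=[C:9]2c1cccs1`

`C[c:4]1c(=O)o[cH:5][cH:1][cH:8]1.CS[C:9]#[CH:2]>>CS[C:9]1=[CH:2][C@@H:5]2OC(=O)[C@@:4]1(C)[CH:8]=[CH:1]2`

Read from left to right, both reactions drawn here are of one class: each is a Diels-Alder reaction of a 2-pyrone with an alkyne.

The one change between the two structures is the group on C9. In the 2-thienyl member, C9 carries a thiophene ring, attached through the ring carbon next to sulfur; in the methylthio member, C9 carries a sulfur atom that bears a methyl group. This group sits directly on a reacting atom: C9 gains a new bond in the reaction.

Everything else is common to the two reactions. The pyrone is the same in both: a six-membered ring holding one oxygen atom, with a carbonyl carbon beside that oxygen. C4 bears a methyl group and stands next to the carbonyl carbon, C5 stands next to the ring oxygen, and C8 and C1 complete the ring between them. The alkyne has C9 triple-bonded to C2, and C2 carries a hydrogen.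

Two bonds form, C4-C9 and C5-C2, and no bond breaks. In the pyrone ring, C4-C8 drops to a single bond, C1-C5 drops to a single bond, and C8-C1 rises to a double bond. C9-C2 becomes a double bond.

Each product is a bridged bicycle with C4 and C5 as bridgeheads, linked by the ester unit, by C8-C1 and by C9-C2. C4 keeps its methyl group, and C5 and C2 each keep a hydrogen.

A gap is called only where it is larger than 1.0 kcal/mol; both members' barriers are counted from the separated molecules; both media are asked on one set of geometries, optimised in the gas phase; every barrier below is an electronic energy at B3LYP-D3(BJ)/def2-SVP.

For the 2-thienyl member the barrier in the gas phase is 14.1 kcal/mol, for the methylthio member it is 15.2 kcal/mol; between the two lies a gap of 1.1 kcal/mol, the 2-thienyl member being the lower.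

In a conductor-like polarizable continuum model of acetonitrile, the 2-thienyl member has a barrier of 15.0 kcal/mol and the methylthio member one of 17.0 kcal/mol, a gap of 2.0 kcal/mol with the 2-thienyl member as the lower.

The barriers move by +0.9 kcal/mol for the 2-thienyl member and by +1.8 kcal/mol for the methylthio member between the gas phase and the conductor-like model of acetonitrile; taken as the methylthio member's barrier less the 2-thienyl member's, the gap is +1.1 kcal/mol in the gas phase and +2.0 kcal/mol in the conductor-like model of acetonitrile, a move of 0.9 kcal/mol.

Among 533 counted pairs that 315 reactions of the class form, by size, the median move is 1.2 kcal/mol for a barrier and 0.5 kcal/mol for a gap, and eight gaps of ten move by 0.9 kcal/mol or less; counted over the 344 pairs whose gap is called in the gas phase: the same order in the conductor-like model of acetonitrile in 308, the other order in none, too close to call in 36; this pair is one of those counted.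

If a further pair of this class is in question, the gap in the conductor-like model of acetonitrile is estimated as the gap in the gas phase, plus or minus 0.9 kcal/mol in eight cases of ten; a barrier by itself moves by 1.2 kcal/mol in the median, at least twice as far as a gap (0.5 kcal/mol); none of these numbers says how accurate the continuum model is.

Here the gap moves by 0.9 kcal/mol and so lies within the 0.9 kcal/mol that eight of ten keep; the 2-thienyl member has the lower barrier in the gas phase and in the conductor-like model of acetonitrile alike: the order holds.

How often such an estimate holds was counted on some computed cases of the class; for further cases it may hold less often.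

Outside that comparison, on the same geometries, the more reliable ωB97M-V/def2-TZVP gives gas-phase barriers of 22.1 kcal/mol for the 2-thienyl member and 23.1 kcal/mol for the methylthio member.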